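`CC(C)[C:4]#[N+:9][O-:7].CO/[CH:1]=[CH:2]/C`

The bonds change in a ring of five atoms: C4, N9 and O7 from one molecule, C1 and C2 from the other. The whole reaction, with labels on the reacting atoms, is `CC(C)[C:4]#[N+:9][O-:7].CO/[CH:1]=[CH:2]/C>>CO[C@H:1]1[C:4](C(C)C)=[N:9][O:7][C@@H:2]1C`.

The molecule `CC(C)[C:4]#[N+:9][O-:7]` is a short chain of carbon, nitrogen and oxygen with a branched group at its carbon end. C4 bears an isopropyl group, joined through that group's central carbon, and has no hydrogen on it. A triple bond links C4 to N9, and N9 is bonded in turn to O7, the end of the chain. As drawn, N9 has a formal positive charge and O7 a formal negative charge, and the molecule as a whole is neutral.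

The other molecule, `CO/[CH:1]=[CH:2]/C`, is methoxypropene. Its double bond runs between C1 and C2, and each of these two carbons has one hydrogen. C1 bears a methoxy group, joined through its oxygen, and C2 bears a methyl group. These two groups stand trans across the double bond.

Two new bonds form. C4-C1 joins the carbon that bears the isopropyl group to the carbon that bears the methoxy group, and O7-C2 joins the negatively charged oxygen to the carbon that bears the methyl group. In the same step, C4-N9 drops to a double bond and C1-C2 drops to a single bond.

The product, `CO[C@H:1]1[C:4](C(C)C)=[N:9][O:7][C@@H:2]1C`, is an isoxazoline, a five-membered ring with a nitrogen and an oxygen side by side. Going round it, one meets C1, C4, N9, O7 and C2, and C2 is bonded back to C1. The formal charges are gone. The isopropyl group is still on C4, now the ring carbon double-bonded to N9. The methoxy group is on C1, next to C4, and the methyl group is on C2, next to O7. C1 and C2 each keep their one hydrogen, and both are stereocentres in the product.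

As drawn, this reaction is a 1,3-dipolar cycloaddition of a nitrile oxide to an alkene; a card of that class is counted over 30 such reactions that we have computed ourselves, each with a path that joins its two ends; all of them pair a nitrile oxide with an (E)-1,2-disubstituted alkene, come from parent structures in which the group on the nitrile oxide's carbon and the (E) group across the double bond from the methyl group are varied, and have 9 to 11 non-hydrogen atoms in all. The level is ωB97M-V/def2-TZVP//B3LYP-D3(BJ)/def2-SVP in the gas phase, the energies are electronic, and a barrier counts from the separated molecules. The card's median barrier is 11.7 kcal/mol, and eight of ten of its barriers lie between 8.8 kcal/mol and 14.7 kcal/mol. The card's test on itself: each member is left out in turn and given the median of the others; the mean absolute error is 2.4 kcal/mol, and 43% of the estimates lie within two kcal/mol. The card's estimate for this reaction, made without it, comes to 11.4 kcal/mol. The barrier from the calculation itself is 17.0 kcal/mol. This barrier lies over the upper end of the span in which eight of ten of the card's barriers lie. The estimate is 5.6 kcal/mol too low; this miss is larger than the card's mean error, 2.4 kcal/mol. At the saddle point, C4-C1 measures 2.12 Å to 2.23 Å in eight of ten of the card's reactions, 2.20 Å by the card's estimate and 2.15 Å in the calculation; O7-C2 measures 2.19 Å to 2.61 Å in eight of ten of the card's reactions, 2.39 Å by the card's estimate and 2.31 Å in the calculation. Judged by how far the bond changes have come, the transition state is early.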